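`[CH2:2]=[CH:3][CH:5]=[CH2:8].C[N:4]=[O:1]>>C[N:4]1[CH2:2][CH:3]=[CH:5][CH2:8][O:1]1`

`CCS/[CH:2]=[CH:3]/[CH:5]=[CH2:8].C[N:4]=[O:1]>>CCS[C@H:2]1[CH:3]=[CH:5][CH2:8][O:1][N:4]1C`

Taken from left to right as drawn, the one reaction is a hetero-Diels-Alder reaction of a diene with a heterodienophile and so is the other.

One thing separates the two drawings: where the hydrogen member has a hydrogen on C2, the ethylthio member has an ethylthio group. On the left-hand side of the hydrogen member stand butadiene and nitrosomethane. On the left-hand side of the ethylthio member stand a butadiene carrying that group on its end carbon C2, and nitrosomethane again. The right-hand side of each member is one molecule, a six-membered ring that runs N4, C2, C3, C5, C8, O1 and back to N4. In both members the ring has two bonds that the left-hand side lacks: C2-N4 forms and C8-O1 forms. The drawn double bonds between the reacting atoms do not survive: C2-C3 drops to a single bond, C5-C8 drops to a single bond, and N4-O1 drops to a single bond. C3-C5, single on the left, rises to a double bond. The ethylthio group is attached through its sulfur to C2 on both sides. That places it directly on an atom whose bonds change. On the left C2 is a double-bonded end of the diene; on the right it is a ring carbon bonded to N4 and drawn as a stereocentre.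

A difference of 1.0 kcal/mol or less is too close to call; above that, the lower reaction energy is the more negative or less positive one; the structures of reactants and products were optimised once, at B3LYP-D3(BJ)/def2-SVP, and both levels use them; either member's reaction energy is a difference between the separate, relaxed molecules of the two sides: right-hand side less left-hand side; what is compared throughout is the electronic reaction energy in the gas phase.

For the reaction energy at M06-2X/def2-TZVP the calculation returns -36.9 kcal/mol for the hydrogen member and -35.3 kcal/mol for the ethylthio member; the difference comes to 1.6 kcal/mol, and the lower value belongs to the hydrogen member.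

At ωB97M-V/def2-TZVP, -35.2 kcal/mol is computed as the reaction energy of the hydrogen member, -34.4 kcal/mol as that of the ethylthio member; neither is named as the lower, since 0.8 kcal/mol is too close to call.

The difference, the ethylthio member's reaction energy less the hydrogen member's, is itself a reaction energy: that of a formal exchange, the ethylthio member's reaction run forwards and the hydrogen member's run backwards.

The hydrogen member's reaction energy shifts by +1.7 kcal/mol between M06-2X/def2-TZVP and ωB97M-V/def2-TZVP; the ethylthio member's shifts by +0.9 kcal/mol; that takes the difference from +1.6 kcal/mol to +0.8 kcal/mol: a change of 0.8 kcal/mol.

The count for this class covers 527 pairs built from 530 reactions: signs aside, the median is 0.7 kcal/mol for a reaction energy's shift and 0.2 kcal/mol for a difference's change, and 0.5 kcal/mol bounds the change in eight pairs out of ten; for the 373 pairs that can be ranked at M06-2X/def2-TZVP, the ranking at ωB97M-V/def2-TZVP is the same in 354, reversed in none and too close to call in 19; this pair was itself counted.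

For one more pair from the class, estimate the difference at ωB97M-V/def2-TZVP by the one at M06-2X/def2-TZVP; eight times out of ten the two lie within 0.5 kcal/mol; the ranking is kept in 354 of 373 ranked pairs; one reaction energy alone shifts by 0.7 kcal/mol in the median, at least double the 0.2 kcal/mol of a difference; the accuracy of either level is not what these counts test.

Held against that rule, this pair's difference changes by 0.8 kcal/mol, outside the rule's 0.5 kcal/mol; the hydrogen member lies lower at M06-2X/def2-TZVP, while at ωB97M-V/def2-TZVP no lower member can be named.

How often such an estimate holds was counted on some computed cases of the class; for further cases it may hold less often.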